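Start with what the forecaster had in front of it: the structures, the bonds that change, the level and the medium. No number of the calculation was open to it. Here is the step as drawn: `c1cc(C2(c3ccoc3)C[C:7]([C:9](=[O:3])[O-:10])([N+:1](=[O:6])[O-:2])C2)co1>>[O:3]=[C:9]=[O:10].c1cc(C2(c3ccoc3)C[C:7](=[N+:1]([O-:6])[O-:2])C2)co1`

As drawn, from left to right, this step is a loss of carbon dioxide from a nitroacetate anion.

What do you see on the left? You see a four-membered ring. C7 is one of its corners and carries both the carboxylate carbon C9 and the nitrogen N1 of the nitro group. The ring carbon across from C7 carries two furyl groups. The whole anion bears one negative charge. On the right you find carbon dioxide and the same ring, now with C7 double-bonded to N1 and two formally negative oxygens on N1.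

Which bond must go? C9-C7 breaks. Reading the drawing further, you see that C7-N1 rises to a double bond, N1-O6 drops to a single bond, and O10-C9 rises to a double bond.

What should happen, seen from there? The forecaster reasoned that C9-C7 would break with both electrons staying on C7. It expected the negative charge to spread over C7 and the two oxygens on N1. How high a climb should that be? The forecaster argued that charge should build on carbon before the nitro group is aligned to accept it, and it concluded that the step should still need a real climb. And the length of the breaking bond? The forecaster pictured a stretched C9-C7 bond at the transition state, with the cleavage still incomplete. Where on the path should the transition state sit? The forecaster judged the product side to be strongly stabilized and exothermic, and it concluded that the transition state would be central.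

Now you turn to the calculation. The setting, unless another is named: electronic energy, ωB97X-D/def2-TZVP//B3LYP-D3(BJ)/ma-def2-SVP (with p functions on hydrogen), a conductor-like polarizable continuum model of water, with a barrier measured from the minimum at the reactant end of the path; the geometries were optimised in that medium too.

How high is the climb? The calculation gives a barrier that comes to 17.0 kcal/mol above the minimum at the reactant end of the path, in electronic energy at ωB97X-D/def2-TZVP//B3LYP-D3(BJ)/ma-def2-SVP (with p functions on hydrogen) in a conductor-like polarizable continuum model of water. The blind forecast of 20.0 kcal/mol for the barrier in electronic energy above the minimum at the reactant end of the path at ωB97X-D/def2-TZVP//B3LYP-D3(BJ)/ma-def2-SVP (with p functions on hydrogen) in a conductor-like polarizable continuum model of water turned out 3.0 kcal/mol too high.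

And the energy of the whole step? Next comes a reaction energy of 10.5 kcal/mol between the minima at the two ends of the path, in electronic energy at ωB97X-D/def2-TZVP//B3LYP-D3(BJ)/ma-def2-SVP (with p functions on hydrogen) in a conductor-like polarizable continuum model of water. At this level and between these minima, the forecaster's guess of an exothermic step does not hold: the step is uphill.

How far does C9-C7 stretch on the way up? The optimised structures have C9-C7 at 1.60 Å at the reactant end of the path, then C9-C7 at 2.32 Å at the transition state. The forecast of 2.25 Å for C9-C7 turned out 0.07 Å too short, which counts as a hit.

Before you read the bonds, one convention: charges are IAO charges and bond orders are Wiberg bond orders in the IAO basis, at B3LYP-D3(BJ)/ma-def2-SVP (with p functions on hydrogen). Along the path the bonds change in one stage.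

Where does the charge sit on the two carbons of the breaking bond? The calculation shows 0.51 e on C9 at the reactant end of the path and 0.63 e on C9 at the transition state. For its partner you read 0.02 e on C7 at the reactant end of the path and -0.06 e on C7 at the transition state.

Now look at the neighbouring bonds. Around C9 the calculation finds an O10-C9 bond order of 1.81 and an O3-C9 bond order of 1.81. Around N1 you read a C7-N1 bond order of 1.28, an N1-O6 bond order of 1.25 and an N1-O2 bond order of 1.25. Then there is the bond that breaks: a C9-C7 bond order of 0.20. C9-C7 has covered 77% of the way to its product bond order. The blind forecast that the transition state would be central does not hold: this is a late transition state.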